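The question: how high is the barrier of the step `c1ccc(C/[N:5]=[CH:2]/[CH:6]=[CH:3]\[CH3:7])cc1>>c1ccc(C[NH:5]/[CH:2]=[CH:6]\[CH:3]=[CH2:7])cc1`, and what does its transition state look like?

The forecaster could see the two structures, the bonds that change, the level of theory and the medium, and it could see no number of the calculation. The height of the barrier, the distances at the transition state and the extent of bond change there lay out of its sight. On the left stands a chain that runs from the methyl carbon C7 through C3, C6 and C2 to the imine nitrogen N5. Double bonds join C3 to C6 and C2 to N5, and N5 carries the benzyl group. On the right H7 has moved from C7 to N5, and the benzyl group stays where it was. H7-N5 forms and H7-C7 breaks in the same step. C7-C3 and C6-C2 rise to double bonds, while C3-C6 and C2-N5 drop to single bonds.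

The step drawn here, read from left to right, is a [1,5] sigmatropic shift of hydrogen from a methyl group, cis to the imine carbon and facing the lone pair of nitrogen, to the nitrogen of a 1-azadiene, giving a dienamine.

The forecaster pictured the chain and the moving hydrogen as one cyclic arrangement. It thought that the chain would have to turn about C6-C2 before the hydrogen could bridge, and it expected a small conformational price for that. The forecaster reasoned that the pi system would rearrange in concert with the moving hydrogen. It reasoned that the greater electronegativity of nitrogen would draw electrons toward that end and give the migrating hydrogen partial positive character in transit. That pull should lower the barrier somewhat against an all-carbon shift. The forecaster pictured the hydrogen nearly linear between the two termini, and it guessed its barrier from these considerations. The forecaster thought the product would be less stable than the conjugated imine. It concluded that the transition state would be central. It expected H7-N5 to be the shorter of the two distances at that point, because a nitrogen-hydrogen bond should be shorter than a carbon-hydrogen bond anyway. It guessed one distance for each of the two bonds.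

Now the calculation, item by item, beginning with the cost of the step. Unless something else is named, barriers are counted from the minimum at the reactant end of the path and given in free energy (low modes after Grimme, 1 M), in the gas phase, at ωB97M-V/def2-TZVP//B3LYP-D3(BJ)/def2-SVP. The climb comes out as a barrier of 27.4 kcal/mol at ωB97M-V/def2-TZVP//B3LYP-D3(BJ)/def2-SVP in the gas phase, in free energy (low modes after Grimme, 1 M), above the minimum at the reactant end of the path. The blind forecast of 32.0 kcal/mol for the barrier in free energy (low modes after Grimme, 1 M) above the minimum at the reactant end of the path at ωB97M-V/def2-TZVP//B3LYP-D3(BJ)/def2-SVP in the gas phase came out 4.6 kcal/mol too high.

How far does the hydrogen travel on its way across? The methyl carbon holds it at the start, with an H7-C7 distance of 1.10 Å at the reactant end of the path. The optimised saddle point has an H7-C7 distance of 1.40 Å at the transition state. The forecast of 1.42 Å for H7-C7 came out 0.02 Å too long, which counts as a hit. On the receiving atom, the same structure has an H7-N5 distance of 1.34 Å. The forecast of 1.28 Å for H7-N5 came out 0.06 Å too short, which counts as a hit. The path ends with an H7-N5 distance of 1.02 Å at the product end of the path.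

What motion carries the molecule over the saddle point? The structure has a single imaginary frequency of 1827i cm-1. H7-N5 makes up 53% of the stretching of the two forming and breaking bonds in the imaginary mode, and H7-C7 makes up 47% of the stretching of the two forming and breaking bonds in the imaginary mode. The path runs in one stage.

The remaining question is how far the bonds have come, and here charges are IAO charges and bond orders are Wiberg bond orders in the IAO basis, at B3LYP-D3(BJ)/def2-SVP. The two bonds to the hydrogen show H7-N5 with a bond order of 0.44 at the transition state and H7-C7 with a bond order of 0.45. The chain has C7-C3 with a bond order of 1.35 and C6-C2 with a bond order of 1.33. Beside them stand C3-C6 with a bond order of 1.49 and C2-N5 with a bond order of 1.54. For the moving hydrogen, H7-N5 stands at 49% of its change in bond order, and H7-C7 stands at 53% of its change in bond order. On average the two forming and breaking bonds stand at 51% of their change in bond order. The blind forecast that the transition state would be central holds: the transition state is central.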